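Which groups sit on or next to the reacting atoms in `COC(=O)[C:5]#[N+:2][S-:9].C[C:1](C)=[CH:7]C=O>>COC(=O)[C:5]1=[N:2][S:9][C:1](C)(C)[C@@H:7]1C=O`? The step drawn here, read from left to right, is a 1,3-dipolar cycloaddition of a nitrile sulfide to an alkene.

Start with the nitrile sulfide `COC(=O)[C:5]#[N+:2][S-:9]`, whose reacting atoms form the chain C5, N2, S9. C5 carries a methyl ester group through the carbonyl carbon and is triply bonded to N2. N2 bears a formal positive charge. S9, the end of the chain, bears a formal negative charge and carries no other group.

What does the alkene bring? In `C[C:1](C)=[CH:7]C=O` the double bond lies between C1 and C7. C1 carries two methyl groups and no hydrogen. C7 carries one hydrogen and a formyl group.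

Which atoms of the two molecules become bonded? Two bonds form. C5-C7 forms between the carbon with the ester group and the carbon with the formyl group. S9-C1 forms between the end of the chain and the carbon with the two methyl groups.

What becomes of the multiple bonds already present? C5-N2 drops to a double bond, and C7-C1 drops to a single bond. The formal charges on N2 and S9 are absent from the drawn product.

What is new in the product? `COC(=O)[C:5]1=[N:2][S:9][C:1](C)(C)[C@@H:7]1C=O` holds a five-membered ring containing one nitrogen and one sulfur. C7, with its hydrogen and formyl group, is now a stereocentre.

Gas phase, electronic energies, barriers from the separated molecules; the geometries come from B3LYP-D3(BJ)/def2-SVP. At B3LYP-D3(BJ)/def2-SVP this step's barrier is 3.4 kcal/mol, at B3LYP-D3(BJ)/def2-TZVP 6.5 kcal/mol: a move by +3.1 kcal/mol. Among the 453 steps of its class computed alike the median move is +3.0 kcal/mol; between +2.2 kcal/mol and +4.1 kcal/mol lie eight of ten: this step lies inside that span. What to allow for on a next step of this class computed alike: 1.1 kcal/mol around the barrier at B3LYP-D3(BJ)/def2-SVP with the class's median added, as in eight of ten or more of these steps. For this step the sum is 6.4 kcal/mol and the barrier at B3LYP-D3(BJ)/def2-TZVP 6.5 kcal/mol: 0.1 kcal/mol apart, within the allowance.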